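`C/[N:6]=[N+:2](\C)[N-:5]C(=O)C(F)(F)F.C1CC1[CH:3]=[CH2:9]>>C[N:6]1[N:2](C)[N:5](C(=O)C(F)(F)F)[CH2:9][C@H:3]1C1CC1`

`C/[N:6]=[N+:2](\C)[N-:5]C(=O)C(F)(F)F.N#CC[CH:3]=[CH2:9]>>C[N:6]1[N:2](C)[N:5](C(=O)C(F)(F)F)[CH2:9][C@H:3]1CC#N`

The two reactions shown share their class: either one, taken from left to right as drawn, is a 1,3-dipolar cycloaddition of an azimine to an alkene.

Same in both: the azimine on the left, a chain of three nitrogens with N6 double-bonded to N2 and N2 single-bonded to N5. It has a methyl on N6, a methyl on N2 and a trifluoroacetyl group on N5, with formal plus on N2 and formal minus on N5. Its partner on each left-hand side is a terminal alkene: C9 is a bare methylene end, double-bonded to C3, and C3 carries one hydrogen and the group that varies.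

Each right-hand side is one neutral molecule built on a five-membered ring of three nitrogens and two carbons. Ring order: N6, N2, N5, C9, C3, back to N6. Two bonds form, N6-C3 and N5-C9. N6-N2 drops to a single bond, C3-C9 drops to a single bond, and the formal charges on N2 and N5 are gone.

The one change between the members is the group on C3: a cyclopropyl ring in the cyclopropyl member, a methylene carrying a cyano group in the cyanomethyl member. On the left it sits directly on the alkene carbon C3. On the right it sits directly on the ring carbon C3, the atom holding the new N6-C3 bond. In the cyanomethyl member, the methylene is the attached atom, and that methylene separates the cyano group from C3 on each side.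

Two reaction energies within 1.0 kcal/mol of each other are too close to call; otherwise the more negative one is named as the lower; what is compared throughout is the electronic reaction energy in the gas phase; the four numbers rest on the structures optimised at B3LYP-D3(BJ)/def2-SVP; a reaction energy is, for both members, the difference between the separate, relaxed molecules of the two sides, left-hand side subtracted from right-hand side.

For the reaction energy at B3LYP/def2-SVP the calculation returns -33.3 kcal/mol for the cyclopropyl member and -37.4 kcal/mol for the cyanomethyl member, so that the cyanomethyl member lies 4.1 kcal/mol lower.

The reaction energies at B3LYP-D3(BJ)/def2-SVP are -42.8 kcal/mol (the cyclopropyl member) and -46.9 kcal/mol (the cyanomethyl member): the cyanomethyl member is lower in reaction energy by 4.1 kcal/mol.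

The cyanomethyl member's reaction energy less the cyclopropyl member's equals the energy of an exchange on paper, in which the cyanomethyl member's reaction runs forwards and the cyclopropyl member's backwards.

The step from B3LYP/def2-SVP to B3LYP-D3(BJ)/def2-SVP changes the reaction energy of the cyclopropyl member by -9.5 kcal/mol and that of the cyanomethyl member by -9.5 kcal/mol; the difference is -4.1 kcal/mol both times: unchanged to the tenth.

The count for this class covers 289 pairs built from 214 reactions: the median sizes are 9.4 kcal/mol for the shift of a reaction energy and 0.5 kcal/mol for the change of a difference; in eight pairs out of ten the change stays at 1.1 kcal/mol or less; a lower member is named at B3LYP/def2-SVP in 217 pairs; at B3LYP-D3(BJ)/def2-SVP that member stays lower in 202, gives way in none, and the call is too close in 15; that count includes this pair.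

In the case of one more pair from this class, estimate the difference at B3LYP-D3(BJ)/def2-SVP by the one at B3LYP/def2-SVP; eight times out of ten the two lie within 1.1 kcal/mol; in 202 of the 217 ranked pairs the lower member stays the same; for a single reaction energy the median shift is 9.4 kcal/mol, two times the difference's 0.5 kcal/mol or more; the 1.1 kcal/mol reflects how the differences scatter, not how accurate either level is.

The rule holds exactly here: the difference is the same to the tenth at both settings; and the cyanomethyl member keeps the lower reaction energy from B3LYP/def2-SVP to B3LYP-D3(BJ)/def2-SVP.

How often such an estimate holds was counted on some computed cases of the class; for further cases it may hold less often.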